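Let us start with what stands on the board. The diene `[CH2:7]=[CH:3][C:1](=[CH2:6])Br` carries a bromine on its inner carbon C1, and its two methylene ends are C6 and C7. The alkene `[CH2:5]=[C:2](C)[N+](=O)[O-]` has both a methyl group and a nitro group on C2, while C5 is a plain methylene end. The new bonds are C7-C5 and C6-C2, and the reacting atoms make a ring of six at an endo transition state. In the product `C[C@@:2]1([N+](=O)[O-])[CH2:5][CH2:7][CH:3]=[C:1](Br)[CH2:6]1` the ring keeps one double bond, between C1 and C3, and C2 bears four carbon or nitrogen neighbours.

What would one say with no computer at hand? The forecaster reasoned that the nitro group makes the alkene a good partner for a diene, which should bring the barrier down. It reasoned that the methyl group on C2 and the chosen orientation of bromine and nitro group should push it back up. For the reaction energy, the forecaster argued that the trade of two pi bonds for two sigma bonds should decide the matter, and that the lost conjugation of the nitro group would take a part of it back.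

Now we need a convention: unless something else is named, an energy here is an electronic energy at ωB97M-V/def2-TZVP on geometries from B3LYP-D3(BJ)/def2-SVP in the gas phase, and a barrier is counted from the separated molecules. For this saddle point we then write a barrier of 18.5 kcal/mol in electronic energy above the separated molecules at ωB97M-V/def2-TZVP//B3LYP-D3(BJ)/def2-SVP in the gas phase. On the height of the climb, the blind forecast of 20.0 kcal/mol for the barrier in electronic energy above the separated molecules at ωB97M-V/def2-TZVP//B3LYP-D3(BJ)/def2-SVP in the gas phase came out 1.5 kcal/mol too high, which counts as a hit. The other side of the path shows a reaction energy in electronic energy between the separate, relaxed molecules of the two sides at ωB97M-V/def2-TZVP//B3LYP-D3(BJ)/def2-SVP in the gas phase that comes to -50.6 kcal/mol. The blind forecast of -36.0 kcal/mol for the reaction energy in electronic energy between the separate, relaxed molecules of the two sides at ωB97M-V/def2-TZVP//B3LYP-D3(BJ)/def2-SVP in the gas phase came out 14.6 kcal/mol too high.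

From where do we count? With the other zero, the same saddle point has a barrier of 20.5 kcal/mol in electronic energy above the complex of the two partners at ωB97M-V/def2-TZVP//B3LYP-D3(BJ)/def2-SVP in the gas phase.

Next we keep the geometries and change the level: with the saddle point and the minima on both sides kept as optimised at B3LYP-D3(BJ)/def2-SVP, the barrier in electronic energy above the separated molecules in the gas phase comes to 11.2 kcal/mol at B3LYP-D3(BJ)/def2-SVP, 10.7 kcal/mol at B3LYP-D3(BJ)/6-31G(d), 17.4 kcal/mol at M06-2X/def2-TZVP and 18.5 kcal/mol at ωB97M-V/def2-TZVP. Against the geometry's own level, in electronic energy in the gas phase, the change from B3LYP-D3(BJ)/def2-SVP to M06-2X/def2-TZVP//B3LYP-D3(BJ)/def2-SVP raises the barrier, counted from the separated molecules, by 6.2 kcal/mol. For the other small basis, in electronic energy in the gas phase, the change from B3LYP-D3(BJ)/def2-SVP to B3LYP-D3(BJ)/6-31G(d)//B3LYP-D3(BJ)/def2-SVP moves the barrier, counted from the separated molecules, by 0.5 kcal/mol, which counts as about the same.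

The media come at the end. For the polar one, going from the gas phase to the SMD (solvation model based on density) continuum model of acetonitrile at B3LYP-D3(BJ)/def2-SVP, in electronic energy, lowers the barrier, counted from the separated molecules, by 2.4 kcal/mol. With the other continuum model, going from the gas phase to a conductor-like polarizable continuum model of acetonitrile at B3LYP-D3(BJ)/def2-SVP, in electronic energy, lowers the barrier, counted from the separated molecules, by 1.7 kcal/mol. As to toluene, going from the gas phase to the SMD (solvation model based on density) continuum model of toluene at B3LYP-D3(BJ)/def2-SVP, in electronic energy, moves the barrier, counted from the separated molecules, by 0.7 kcal/mol, which counts as about the same.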